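`CC[N:1]=[N+:4]=[N-:6].COC(=O)CC[C:3]#[CH:2]>>CC[n:1]1[n:4][n:6][cH:2][c:3]1CCC(=O)OC`

`CC[N:1]=[N+:4]=[N-:6].c1ccc(C[C:3]#[CH:2])nc1>>CC[n:1]1[n:4][n:6][cH:2][c:3]1Cc1ccccn1`

The pair shown is made of two reactions of a single class: from left to right as drawn, a 1,3-dipolar cycloaddition of an azide to an alkyne each time.

Same in both reactions: the left-hand side holds ethyl azide, the chain N1, N4, N6 with the ethyl group on N1, a positive formal charge on N4 and a negative one on N6. Its partner is a terminal alkyne, with the triple bond C3-C2 and a hydrogen on C2. The right-hand side of each is a single molecule, a triazole with the five-membered ring N1, N4, N6, C2, C3 and no formal charges. It has two bonds that the left-hand side lacks: N1-C3 and N6-C2. No pair of atoms is parted: N1-N4, N4-N6 and C3-C2 are ring bonds on the right-hand side, in place of the azide chain and the triple bond.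

Now the one group that is changed. In each reaction, C3 carries a methylene on both sides. On that methylene, the (methoxycarbonyl)methyl member has a second methylene ending in the methyl ester group. The 2-pyridyl member has a pyridine ring there, joined through the ring carbon next to the ring nitrogen. So the changed group sits further off, one methylene away from C3, on the alkyne on the left-hand side and on the triazole on the right-hand side.

Which member has the lower, that is the more negative, reaction energy is said only for differences above 1.0 kcal/mol; only the level changes; the reaction energies stay electronic and in the gas phase; either member's reaction energy is a difference between the separate, relaxed molecules of the two sides: right-hand side less left-hand side; reactants and products keep the structures optimised at B3LYP-D3(BJ)/def2-SVP, at whichever level their energy is computed. The (methoxycarbonyl)methyl member has a reaction energy of -72.7 kcal/mol at M06-2X/def2-TZVP, the 2-pyridyl member one of -73.9 kcal/mol; the two differ by 1.2 kcal/mol, with the 2-pyridyl member the lower. The reaction energies at ωB97M-V/def2-TZVP are -76.5 kcal/mol (the (methoxycarbonyl)methyl member) and -77.4 kcal/mol (the 2-pyridyl member): too close to call, the difference being 0.9 kcal/mol. The difference, the 2-pyridyl member's reaction energy less the (methoxycarbonyl)methyl member's, is itself a reaction energy: that of a formal exchange, the 2-pyridyl member's reaction run forwards and the (methoxycarbonyl)methyl member's run backwards. Between M06-2X/def2-TZVP and ωB97M-V/def2-TZVP the shifts in reaction energy are -3.8 kcal/mol for the (methoxycarbonyl)methyl member, -3.5 kcal/mol for the 2-pyridyl member; with its sign, the difference is -1.2 kcal/mol before and -0.9 kcal/mol after the change, 0.3 kcal/mol apart. From 327 reactions of this class 420 pairs were formed and counted: one reaction energy shifts by 3.4 kcal/mol and a pair's difference by 0.2 kcal/mol (median sizes); in eight pairs out of ten the difference changes by 0.4 kcal/mol at most; 291 pairs can be ranked at M06-2X/def2-TZVP, and at ωB97M-V/def2-TZVP the ranking is unchanged in 268, reversed in none and lost, as too close, in 23; that count includes this pair. If the pair is a new one of this class, the difference at M06-2X/def2-TZVP serves as the estimate at ωB97M-V/def2-TZVP, to within 0.4 kcal/mol eight times out of ten; of the 291 ranked pairs the ranking survives in 268; single reaction energies are shifted at least twice as much, 3.4 kcal/mol against 0.2 kcal/mol in the median; the 0.4 kcal/mol reflects how the differences scatter, not how accurate either level is. This pair's own difference changes by 0.3 kcal/mol between the two settings, within the rule's 0.4 kcal/mol; at M06-2X/def2-TZVP the lower reaction energy belongs to the 2-pyridyl member; at ωB97M-V/def2-TZVP the call is too close.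

How often such an estimate holds was counted on some computed cases of the class; for further cases it may hold less often.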